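The bonds to be made and broken in `Clc1cccc([C:7](=[O:8])[CH2:3][B:6]2OCCCO2)c1>>Clc1cccc([C:7]([O:8][B:6]2OCCCO2)=[CH2:3])c1` are B6-O8, which forms, and B6-C3, which breaks. The step drawn here, read from left to right, is a 1,3-shift of boron from carbon to oxygen in an alpha-boryl ketone. The reactant is an aryl ketone with a boron substituent on the carbon next to the carbonyl group. Its carbonyl carbon C7 carries a double bond to O8, a benzene ring with a chlorine atom in the meta position, and the methylene carbon C3. C3 bears two hydrogen atoms and links C7 to boron. B6 is three-coordinate as drawn: it is bonded to C3 and to two oxygen atoms. A chain of three methylene groups joins these two oxygen atoms, which closes a six-membered ring containing B6. In the reactant O8 has C7 as its one neighbour, and the chain B6, C3, C7, O8 connects the boron atom to the oxygen atom that receives it. Neither molecule carries a formal charge. Along with the boron shift, C3-C7 rises to a double bond and C7-O8 drops to a single bond. The product is a boron enolate: C3 is now a terminal methylene carbon with no bond to boron, O8 bridges C7 and B6, and B6 bears three oxygen atoms. Both barriers are electronic energies in the gas phase, counted from the reactant at its lowest located minimum, on geometries from B3LYP-D3(BJ)/def2-SVP. From B3LYP-D3(BJ)/def2-SVP to B3LYP-D3(BJ)/def2-TZVP this step's barrier goes from 29.1 kcal/mol to 29.8 kcal/mol: by +0.7 kcal/mol. Computed alike, 88 steps of its class show a median move of +1.4 kcal/mol; eight of ten moves range from +0.6 kcal/mol to +1.8 kcal/mol: this step lies inside that span. Take the barrier at B3LYP-D3(BJ)/def2-SVP of a next step computed alike and add the median of its class; the barrier at B3LYP-D3(BJ)/def2-TZVP should lie within 0.8 kcal/mol of that: for eight of ten or more of the counted steps the allowance was enough. With no median added, this step's two barriers, 29.1 kcal/mol and 29.8 kcal/mol, are 0.7 kcal/mol apart; after the median is added the sum, 30.5 kcal/mol, stands 0.7 kcal/mol away, within the allowance. This step is itself among the 88 steps counted.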